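Given `CS[C:1]([O:2][C@@H:7](C(F)(F)F)[CH2:9]C)=[S:6]>>C/[CH:9]=[CH:7]\C(F)(F)F.CS[C:1](=[O:2])[SH:6]`, with H9-S6 to be made and H9-C9 and C7-O2 to be broken, what do the reacting atoms carry, how do the bonds between them change, and what barrier belongs to this step? As drawn, from left to right, this step is a Chugaev elimination.

The reactant is a single molecule, a xanthate. C1 bears a methylthio group, a double bond to S6 and a single bond to O2, and O2 links C1 to C7. C7 is a secondary carbon and the stereocentre of the molecule. Besides O2 it bears a hydrogen, a trifluoromethyl group and C9. C9 is a methylene carbon: it bears a methyl group and two hydrogens, and one of these hydrogens is H9.

The reacting atoms lie along one chain, S6, C1, O2, C7, C9, H9, in which each atom is bonded to its neighbour. H9 stands at one end of this chain and S6 at the other. H9 starts on C9 and ends on S6: H9-S6 forms as H9-C9 breaks. At the saddle point, these reacting atoms form a ring of six atoms. In the same step C7-O2 breaks, which separates the molecule into two products. C9-C7 rises to a double bond, O2-C1 rises to a double bond, and C1-S6 drops to a single bond.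

New in the first product is the double bond between C9 and C7, each of which now bears one hydrogen; the methyl group on C9 and the trifluoromethyl group on C7 are drawn cis. New in the second product are the carbonyl group at C1, which keeps its methylthio group, and the thiol group at S6.

Both barriers count from the reactant at its lowest located minimum, at B3LYP-D3(BJ)/def2-SVP in the gas phase, with geometries and harmonic frequencies of that level; in this class one molecule passes through the saddle point. The energy that vibrations keep at absolute zero, the zero-point energy, differs between starting point and saddle point: that difference is added. This reaction's barrier: 40.4 kcal/mol in electronic energy, 36.2 kcal/mol with zero-point energy; the correction is -4.2 kcal/mol. 109 reactions counted for the class: a median correction of -4.5 kcal/mol, four in five between -5.2 kcal/mol and -3.6 kcal/mol. Taking 4.5 kcal/mol off the electronic barrier of each of these reactions gave the one with zero-point energy to within 0.9 kcal/mol in at least four cases in five: the margin to keep. Here: 35.9 kcal/mol with the median correction, 36.2 kcal/mol by the calculation: 0.3 kcal/mol apart, inside the margin. With the geometries unchanged, a better level, ωB97M-V/def2-TZVP, gives this step an electronic barrier of 47.7 kcal/mol.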